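Which bonds have to be made and broken in `N#C[C:7]1(C#N)[CH2:2][N:5]1c1ccccc1Cl>>N#C[C-:7](C#N)[N+:5](c1ccccc1Cl)=[CH2:2]`? C7-C2 breaks, and N5-C2 rises to a double bond. That is the whole list: no bond forms between atoms that were apart.

Now read the left-hand structure. It is a three-membered ring of two carbons and one nitrogen. C2 is the ring's methylene carbon, with its two hydrogens. C7 is the ring carbon that carries two cyano groups, and N5 carries the chlorophenyl group, with the chlorine on the position next to the attachment point. So what does the opening cut? It cuts the bond between the two ring carbons, and the nitrogen becomes the middle atom of an open chain of three atoms: C2, N5, C7. What about the third ring bond, the one from N5 to the carbon with the cyano groups? It is drawn single on the left and single on the right.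

Take the two ends of that chain in turn. C2 ends with three neighbours: N5 and its two hydrogens. C7 also ends with three neighbours: N5 and the two cyano carbons. And the formal charges on the right? N5 has a formal plus, C7 has a formal minus, and the molecule as a whole stays neutral. You can do the electron count with arrows. The pair of the broken bond stays on C7 as its lone pair. The lone pair of N5 goes into the double bond to C2, and N5 then has four bonds counted by order, which is its formal plus. One molecule goes in and one comes out, with the same atoms. How high is the barrier between these two structures?

No structure was relaxed in a solvent: each number there rests on single points at the gas-phase geometries and is set against the gas phase; energies are electronic, at B3LYP-D3(BJ)/def2-SVP, the barrier counted from the minimum at the reactant end of the path; 0.5 kcal/mol or less counts as about the same. For this ring opening the calculation finds a barrier of 25.2 kcal/mol in the gas phase. In the conductor-like model acetonitrile lowers the barrier by 2.4 kcal/mol and toluene lowers it by 1.1 kcal/mol. In SMD acetonitrile lowers the barrier by 2.1 kcal/mol and toluene lowers it by 1.4 kcal/mol. Which of the two continuum models is used, the conductor-like one or SMD, moves the barrier by no more than 0.5 kcal/mol for either solvent. Charges are IAO charges. The labelled atoms are C7, the carbon with the two cyano groups, C2, the methylene carbon, and N5, the nitrogen with the chlorophenyl group; at them C7-C2 breaks and N5-C2 rises to a double bond. At the transition state the labelled atoms bear 0.13 e less charge, signs aside, than at the reactant end of the path. In every 100 steps computed alike whose labelled atoms bear over 0.10 e less charge, signs aside, at the transition state, acetonitrile in the conductor-like model lowers the barrier in 31, raises it in 33 and leaves it about the same in 36: this step belongs to the 31 with the lower barrier; in SMD acetonitrile lowers this step's barrier. With the geometries unchanged, a better level, ωB97M-V/def2-TZVP, gives this step a gas-phase barrier of 33.7 kcal/mol.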